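The groups on and next to the reacting atoms can be read off the step as drawn: `CC(=O)Oc1ccc([C:4]#[N+:8][S-:6])cc1.N#C[C:9]#[C:3]C#N>>CC(=O)Oc1ccc(-[c:4]2[n:8][s:6][c:3](C#N)[c:9]2C#N)cc1`. As drawn, from left to right, this step is a 1,3-dipolar cycloaddition of a nitrile sulfide to an alkyne. On the left, the three-atom chain C4, N8, S6 is attached to a benzene ring: C4 is bonded to one ring carbon, and the ring carbon opposite carries an acetoxy group, an oxygen joined to an acetyl group. C4 bears no hydrogen; its two neighbours are that ring carbon and N8, to which it is triple-bonded. N8 carries the formal plus charge and links C4 to S6, the terminal atom, which carries the formal minus charge and has no other substituent. The partner is a chain of four carbons capped by a nitrogen at each end: its central triple bond joins C9 and C3, and each of these two carbons bears one cyano group and no hydrogen. As drawn, the two alkyne carbons are alike, and exchanging the labels C9 and C3 gives the same product. The ends of the three-atom chain, C4 and S6, are the atoms that acquire new partners: C4-C9 forms at the carbon end and S6-C3 forms at the sulfur end, two new bonds in the same step. N8 acquires no new neighbour. C4-N8 and C9-C3 are triple on the left and ring bonds on the right. The product holds a new five-membered ring of C4, N8, S6, C3 and C9, in which C4 bears the acetoxy-substituted benzene ring and C3 and C9 keep their cyano groups. On geometries from B3LYP-D3(BJ)/def2-SVP throughout: electronic energies in the gas phase, with barriers from the complex of the two partners. From the separated molecules this step's barrier at B3LYP-D3(BJ)/def2-SVP reads 1.1 kcal/mol; they first bind to a complex 7.9 kcal/mol below them, and from that complex the barriers here are counted. One caution: in a basis of this size each partner borrows the other's basis functions once the two are close, which lowers the complex and the transition state by a few kcal/mol against the separated molecules (basis-set superposition). This step's barrier is 9.0 kcal/mol at B3LYP-D3(BJ)/def2-SVP and 8.7 kcal/mol at ωB97M-V/def2-TZVP: it moves by -0.3 kcal/mol. For that change the class's median is +2.1 kcal/mol over 363 steps computed alike; eight of ten lie between +0.8 kcal/mol and +3.1 kcal/mol; this step lies under the lower end of that span. For a next step of this class computed alike: add the class's median to the barrier at B3LYP-D3(BJ)/def2-SVP and allow for 1.3 kcal/mol: in eight of ten or more of these steps the sum lay that near the barrier at ωB97M-V/def2-TZVP. On this step itself 9.0 kcal/mol with the median added gives 11.1 kcal/mol, 2.4 kcal/mol from the 8.7 kcal/mol at ωB97M-V/def2-TZVP: outside that allowance; without the median added the miss is 0.3 kcal/mol; this step is one of the 363 steps counted.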